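The forecaster reasoned from the two structures that this should be a dipolar cycloaddition passing through a single transition state. Partner A is `[CH2:8]=[N+:7]([CH2-:6])C`, which bears C6, N7 and C8, and partner B is `[CH2:3]=[CH:9]N(C)C`, which bears C3 and C9. As drawn, N7 carries a positive formal charge and a methyl group, C6 carries a negative formal charge, and N7 is doubly bonded to C8. In partner B, C3 and C9 share the double bond, and C9 bears the dimethylamino group. Two carbon-carbon bonds form, C8-C3 and C6-C9, while C8-N7 drops to a single bond and C3-C9 drops to a single bond. The atoms N7, C6, C9, C3 and C8 make up the five-membered ring of the product.

The forecaster reasoned that partner A should be a strongly nucleophilic, electron-rich dipole. It argued that the dimethylamino group on C9 should push density into the double bond and make C3 the nucleophilic end. Neither partner would then offer a low-lying empty orbital to the other. The forecaster concluded that this mismatch would raise the barrier, and that easy distortion of the dipole should temper it. The forecaster expected C3 to reach for C8 where its filled orbital should be largest. It expected C8-C3 to be the shorter forming bond at the transition state, with C6-C9 trailing it. The forecaster inferred from the same pairing that the transition state should sit early, with both forming bonds long.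

In the calculation, the path runs in one stage, and the saddle point carries a single imaginary frequency of 353i cm-1. Unless something else is named, an energy here is an electronic energy at PBE0-D3(BJ)/def2-TZVP on geometries from B3LYP-D3(BJ)/def2-SVP in the gas phase, and a barrier is counted from the separated molecules. Reaching the saddle-point geometry costs energy on both sides, where the electronic distortion energy of partner B at B3LYP-D3(BJ)/def2-SVP in the gas phase, 5.5 kcal/mol, is smaller than that of partner A, 8.1 kcal/mol. Against these costs stands an electronic interaction energy of -12.6 kcal/mol between the two distorted partners at the transition state at B3LYP-D3(BJ)/def2-SVP in the gas phase. The 8.1 kcal/mol of electronic energy to distort partner A, the 5.5 kcal/mol of electronic energy to distort partner B and the electronic interaction energy of -12.6 kcal/mol between them add up to the barrier of 1.0 kcal/mol in electronic energy above the separated molecules at B3LYP-D3(BJ)/def2-SVP in the gas phase. The climb that counts for the convention above comes out as a 2.5 kcal/mol barrier in electronic energy above the separated molecules at PBE0-D3(BJ)/def2-TZVP//B3LYP-D3(BJ)/def2-SVP in the gas phase. The blind forecast of 13.0 kcal/mol for the barrier in electronic energy above the separated molecules at PBE0-D3(BJ)/def2-TZVP//B3LYP-D3(BJ)/def2-SVP in the gas phase came out 10.5 kcal/mol too high. For the closed ring, the calculation has a reaction energy in electronic energy between the separate, relaxed molecules of the two sides at PBE0-D3(BJ)/def2-TZVP//B3LYP-D3(BJ)/def2-SVP in the gas phase that comes to -66.5 kcal/mol.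

The geometry of the saddle point comes next. The optimised structure has C8-C3 at 2.33 Å at the transition state, and the path ends with C8-C3 at 1.54 Å at the product end of the path. The blind forecast of 2.20 Å for C8-C3 at the transition state came out 0.13 Å too short, which counts as a hit. The other new ring bond appears with C6-C9 at 2.58 Å, and its path ends with C6-C9 at 1.57 Å at the product end of the path. For this bond, the blind forecast of 2.45 Å for C6-C9 at the transition state came out 0.13 Å too short, which counts as a hit. Motion across the saddle point is shared out as well: C8-C3 makes up 66% of the stretching of the two forming bonds in the imaginary mode, and C6-C9 makes up 34% of the stretching of the two forming bonds in the imaginary mode.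

How far have the bonds come at this point? For that question, by bond order is meant the Wiberg bond order in the IAO basis, by charge the IAO charge, at B3LYP-D3(BJ)/def2-SVP. The new ring bonds show a C8-C3 bond order of 0.32 at the transition state and a C6-C9 bond order of 0.25. The other three reacting bonds have a C8-N7 bond order of 1.33, a C3-C9 bond order of 1.54 and an N7-C6 bond order of 1.27. Between the partners, partner A has given up 0.05 e of charge at the transition state, and partner B has taken up 0.05 e of charge at the transition state. Measured against the whole change, C8-C3 stands at 32% of its change in bond order at the transition state, and C6-C9 stands at 27% of its change in bond order. On average the two forming bonds stand at 29% of their change in bond order, and the saddle point has a synchronicity of 0.91 at the transition state. The blind forecast that the transition state would be early holds: the saddle point is early.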